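The bonds to be made and broken stand in the labelled reaction: `CC[C:3](C)=[C:2]=O.CC(C)[CH:6]=[C:9]=O>>CC[C@:3]1(C)[C:2](=O)[C@H:6](C(C)C)[C:9]1=O`. As drawn, from left to right, this step is a [2+2] cycloaddition of two ketenes to a cyclobutane-1,3-dione. Two bonds form, C3-C9 and C2-C6, and no bond breaks outright; what is gone on the product side are the two carbon-carbon double bonds of the ketenes. On the left stand two separate molecules. In one ketene, C3 carries an ethyl group and a methyl group and is doubly bonded to C2, which bears the oxygen. In the other ketene, C6 carries an isopropyl group and one hydrogen and is doubly bonded to C9, which bears its own oxygen. On the right stands one molecule, a four-membered ring. The new bond C3-C9 joins the carbon with the ethyl and methyl groups to the carbonyl carbon of the other ketene. The new bond C2-C6 joins the remaining carbonyl carbon to the carbon with the isopropyl group. C3-C2 drops to a single bond, and C6-C9 drops to a single bond. The drawing of the product fixes the configuration at C3 and at C6. One set of geometries, optimised at B3LYP-D3(BJ)/def2-SVP, serves both levels; a reaction energy is the difference between the separate, relaxed molecules of the two sides; all energies are electronic energies in the gas phase. For this step the calculation gives a reaction energy of -25.6 kcal/mol at B3LYP/def2-SVP and of -33.3 kcal/mol at B3LYP-D3(BJ)/def2-SVP: a shift of -7.7 kcal/mol. In this class, with 52 steps counted, the shift has a median of -7.3 kcal/mol, eight of ten from -7.9 kcal/mol to -5.2 kcal/mol; this step is among those counted and lies inside that span. Given a further step of the class, the estimate of the reaction energy at B3LYP-D3(BJ)/def2-SVP is the value at B3LYP/def2-SVP less 7.3 kcal/mol, usually to within 2.1 kcal/mol (how far that span reaches from its median); the margin tells how well the one level can stand in for the other in this class, not how accurate either is. This step by the rule: -25.6 kcal/mol less 7.3 kcal/mol comes to -32.9 kcal/mol; the calculation at B3LYP-D3(BJ)/def2-SVP has -33.3 kcal/mol; the two values lie 0.4 kcal/mol apart, inside the margin.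

How often such an estimate holds was counted on some computed cases of the class; for further cases it may hold less often.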